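`CC(C)=[C:2]=[O:5].C[C:9](Cl)=[C:3]=O`

Two bonds have to be made: C9-C2 forms and C3-O5 forms. Nothing breaks outright, but two double bonds go: C9-C3 drops to a single bond and C2-O5 drops to a single bond.

The atoms come from two ketenes. The one is dimethylketene, `CC(C)=[C:2]=[O:5]`. Its central carbon is C2, which carries O5 on one side and, on the other, an unlabelled carbon bearing two methyl groups. The other is methylchloroketene, `C[C:9](Cl)=[C:3]=O`. Its central carbon is C3, which carries an unlabelled oxygen, and its outer carbon is C9, which bears one methyl group and one chlorine atom. None of the four labelled atoms carries a hydrogen; the only hydrogens in the two molecules sit on the three methyl groups.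

The product is `CC(C)=[C:2]1[O:5][C:3](=O)[C@@:9]1(C)Cl`, a cyclic ester. It contains a four-membered ring made of three carbons and one oxygen. Going round this ring, the atoms run C2, O5, C3, C9 and back to C2.

Now each group can be placed. C2 is a ring carbon with a double bond pointing out of the ring to the unlabelled carbon, so the two methyl groups of dimethylketene end up outside the ring, on an isopropylidene group. O5 is the ring oxygen of the ester. C3 is the carbonyl carbon of the ester, and the unlabelled oxygen stays on it as the carbonyl oxygen. C9 is a saturated ring carbon with four different neighbours: the methyl group, the chlorine atom, C2 and C3. It is drawn with one defined configuration. Every atom of both ketenes is found in the product, and nothing leaves as a by-product.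

This reaction's class has a card, which rests on 37 reactions of our own computing; each is, as drawn, a [2+2] cycloaddition of two ketenes to a 4-alkylidene beta-lactone (the diketene type), and has a path that joins its two ends; all of them pair two disubstituted ketenes. The level is ωB97M-V/def2-TZVP//B3LYP-D3(BJ)/def2-SVP in the gas phase, the energies are electronic, and a barrier counts from the separated molecules. The card's barriers have a median of 16.9 kcal/mol; eight of ten lie between 12.7 kcal/mol and 23.3 kcal/mol. The card's test on itself: each member is left out in turn and given the median of the others; the mean absolute error is 3.6 kcal/mol, and 38% of the estimates lie within two kcal/mol. The card's estimate for this reaction, made without it, comes to 16.8 kcal/mol. Calculated, the barrier is 21.2 kcal/mol. This barrier lies inside the span in which eight of ten of the card's barriers lie. The estimate is 4.4 kcal/mol too low; this miss is larger than the card's mean error, 3.6 kcal/mol. At the saddle point, C9-C2: between 1.76 Å and 2.11 Å in eight of ten of the card's reactions, 1.99 Å by the card's estimate, 2.00 Å in the calculation; C3-O5: between 2.18 Å and 2.48 Å in eight of ten of the card's reactions, 2.36 Å by the card's estimate, 2.19 Å in the calculation. Judged by how far the bond changes have come, the transition state is early.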